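The forecaster thought of the ring before anything else on seeing this step: `[cH:10]1[cH:4][c:11]([O:2][C:3](C)([CH:13]=[CH2:5])C)[cH:12][c:1]([c:7]1C[C@@]1(CCc2cc(ccc12)O)C#N)C>>[O:2]=[C:11]1[C@H:12]([C:1](C)=[C:7]([CH:10]=[CH:4]1)C[C@]1(C#N)CCc2cc(ccc21)O)[CH2:5][CH:13]=[C:3](C)C`. The drawing shows a Claisen shift of an allyl aryl ether. Reading the drawing for myself: in the reactant O2 joins C3 to the ring carbon C11, and C3 carries two methyl groups and the vinyl group C13-C5. C1 bears a methyl group, and the methylene on C7 carries a fused bicyclic unit with the cyano group. In the product C5-C12 forms and C3-O2 breaks. C13-C3 turns into a double bond, C5-C13 drops to a single bond, and O2-C11 becomes a double bond. C12 now carries a hydrogen and the new side chain.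

The forecaster reasoned that the ring would give up its stabilisation in the product. It concluded that the step should be demanding. The forecaster reasoned that the tertiary centre at C3 would weaken the carbon-oxygen bond. It argued that the allyl fragment would be well stabilised at that terminus. It pictured positive charge on C3 and negative charge on the phenoxy part. The forecaster assumed that the ring methyl group and the para substituent would have small effects. So the forecaster expected a barrier below that of the unsubstituted allyl aryl ether. The same tertiary centre should make the transition state dissociative. The forecaster expected the carbon-oxygen bond to be well stretched there. It expected the forming bond C5-C12 to be long too. Both should exceed their counterparts in the unsubstituted ether.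

Now the calculation. Both energies and geometries were obtained with OrbMol v2 (a neural network potential). For the energies, gas-phase electronic energy is meant, measured from the path's first minimum, save where noted.

How high is the step? It comes out with a barrier of 33.3 kcal/mol. The blind forecast of 30.0 kcal/mol for the barrier was 3.3 kcal/mol too low. Across the step as a whole there is a reaction energy of 7.4 kcal/mol between the minima at either end. One starting conformer underlies the barrier.

On to the carbon-oxygen bond. The reactant has C3-O2 at 1.45 Å at the path's start. The computed saddle point shows C3-O2 at 2.12 Å at the saddle point. The forecast of 2.40 Å for C3-O2 proved 0.28 Å too long.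

A note for the bonds that come next: GFN2-xTB gave the Wiberg bond orders. The two bonds drawn as breaking and forming show C3-O2 with a bond order of 0.27 at the transition state and C5-C12 with a bond order of 0.34. On the allyl side the same structure has C13-C3 with a bond order of 1.41 and C5-C13 with a bond order of 1.48. Around the ring it has C11-C12 with a bond order of 1.19, C1-C12 with a bond order of 1.25 and C11-C4 with a bond order of 1.19. Beside these sit O2-C11 with a bond order of 1.44, C4-C10 with a bond order of 1.60 and C7-C1 with a bond order of 1.51.

Last item, the forming bond. The product has C5-C12 at 1.57 Å at the path's end. The saddle point has C5-C12 of length 2.16 Å in the transition structure. The guess of 2.50 Å for C5-C12 ended up 0.34 Å too long. The potential was trained to match ωB97M-V with def2-TZVPD. A shift fitted to DFT on related steps lowered the energy of the saddle point by three tenths of a kcal/mol.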